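What could the forecaster see? It saw the structures, the bonds that change, the level and the medium. What it could not see was any number from the calculation. The step as drawn is `C[Si](C)(C)[C:4]1=[C:2](Cl)[C:3](=[O:5])[C:1](=[O:6])[O:7]1>>C[Si](C)(C)[C:4]([C:2](Cl)=[C:3]=[O:5])=[O:7].[C-:1]#[O+:6]`. The step drawn here, read from left to right, is a loss of carbon monoxide from a furan-2,3-dione to an alpha-oxoketene.

What can be read off the drawing? The reactant has a five-membered ring. In that ring, C1 carries the exocyclic oxygen O6 and is bonded to O7 and C3. C3 carries O5, C2 carries the chlorine, and C4 carries the trimethylsilyl group. The two bonds that break are O7-C1 and C1-C3, and C1 leaves with O6 as carbon monoxide. C3 ends as the central carbon of the ketene, and C3-C2 rises to a double bond. C2-C4 drops to a single bond. O7-C4 rises to a double bond, and C4 ends as an acyl carbon. C1-O6 rises to a triple bond.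

Which ring bond should give way sooner? The forecaster reasoned that both would break in one asynchronous event. The forecaster judged C1-C3 to be a weak link between two carbonyl carbons. It reasoned that the developing ketene conjugation and the chlorine on C2 should assist that cleavage. The forecaster argued that lone-pair donation from O7 into the carbonyl should make the ester-type bond O7-C1 resist stretching until the carbon side had largely let go. The forecaster expected C1-C3 to be far stretched at the transition state and O7-C1 to be only a little lengthened. What of the height of the climb? The forecaster judged that the silyl group should slightly stabilise the forming acyl carbonyl. It thought that the chlorine should help the ketene. And the look of the transition state? The forecaster reasoned that one bond mostly broken, the other barely stretched and a ketene only part formed would make it central.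

Each of these claims needs its number, and the distances come first. For the carbon-oxygen bond in the ring, the calculation starts from O7-C1 at 1.38 Å at the reactant end of the path and arrives at O7-C1 at 2.15 Å at the transition state. The forecast of 1.60 Å for O7-C1 came out 0.55 Å too short.

The carbon-carbon bond to C1 needs the same test. The path begins with C1-C3 at 1.56 Å at the reactant end of the path and reaches C1-C3 at 2.20 Å at the transition state. The forecast of 2.10 Å for C1-C3 came out 0.10 Å too short, which counts as a hit.

How high is the climb to that geometry? Before any energy can be weighed, its terms have to be fixed: what follows is free energy (low modes after Grimme, 1 M) at B3LYP-D3(BJ)/def2-TZVP on geometries from B3LYP-D3(BJ)/def2-SVP in the gas phase wherever nothing else is named, with each barrier counted from the minimum at the reactant end of the path. The calculation gives a barrier of 26.7 kcal/mol in free energy (low modes after Grimme, 1 M) above the minimum at the reactant end of the path at B3LYP-D3(BJ)/def2-TZVP//B3LYP-D3(BJ)/def2-SVP in the gas phase. The blind forecast of 27.0 kcal/mol for the barrier in free energy (low modes after Grimme, 1 M) above the minimum at the reactant end of the path at B3LYP-D3(BJ)/def2-TZVP//B3LYP-D3(BJ)/def2-SVP in the gas phase came out 0.3 kcal/mol too high, which counts as a hit.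

What about the far end of the step? It comes with a reaction energy in free energy (low modes after Grimme, 1 M) between the minima at the two ends of the path at B3LYP-D3(BJ)/def2-TZVP//B3LYP-D3(BJ)/def2-SVP in the gas phase that comes to 14.2 kcal/mol.

Distances alone leave open how much of each bond remains, so bond orders have to be asked for. The charges are IAO charges and the bond orders are of Wiberg's kind, in the IAO basis, at B3LYP-D3(BJ)/def2-SVP. The two ring bonds show a bond order of 0.20 for O7-C1 at the transition state and a bond order of 0.27 for C1-C3. What has happened in the ketene fragment by then? There the optimised structure has a bond order of 1.44 for C3-C2, a bond order of 1.16 for C2-C4 and a bond order of 2.00 for C3-O5. The remaining pair is a bond order of 1.66 for O7-C4 and a bond order of 2.42 for C1-O6. What of the charge on the departing carbon? It starts with a charge of 0.47 e on C1 at the reactant end of the path and comes to a charge of 0.24 e on C1 at the transition state.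

Where on the way from reactant to products does the saddle point lie? O7-C1 stands at 81% of its change in bond order, and C1-C3 stands at 69% of its change in bond order. The forecast that C1-C3 would give way sooner than O7-C1 does not hold. The two breaking bonds have made 75% of their change in bond order on average. The blind forecast that the transition state would be central does not hold: this is a late transition state.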